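`C[C:5](=[O:1])[C@@H:9](c1ccncc1)[SiH3:2]>>C/[C:5]([O:1][SiH3:2])=[CH:9]\c1ccncc1`

`C[C:5](=[O:1])[C@@H:9](CC#N)[SiH3:2]>>C/[C:5]([O:1][SiH3:2])=[CH:9]\CC#N`

The two reactions drawn here belong to one class: read from left to right, each is a 1,3-shift of a silyl group from carbon to oxygen.

The 4-pyridyl member and the cyanomethyl member share one reacting core: a methyl ketone whose carbonyl carbon C5 bears a methyl group, a double bond to O1 and a single bond to C9. In each reactant, C9 carries one hydrogen and the silyl group, attached through Si2. The bond changes are the same in both reactions. The bond Si2-O1 forms and the bond Si2-C9 breaks, so the silyl group passes from C9 to the carbonyl oxygen. In the same step, C5-O1 drops to a single bond and C9-C5 rises to a double bond.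

The one group that is changed sits directly on C9, an atom that loses its bond to silicon. In the 4-pyridyl member, this group is a pyridine ring, joined to C9 through the ring carbon opposite the ring nitrogen. In the cyanomethyl member, it is a methylene carbon bonded to C9 and bearing a cyano group. Each product is a silyl enol ether: O1 links the silyl group to C5, which retains its methyl group, while C9 retains its hydrogen and the changed group.

Either member's barrier starts from the reactant at its lowest located minimum; the kind of energy and the medium stay the same throughout: electronic energy, in the gas phase; no lower barrier is named where the two lie within 1.0 kcal/mol; both levels use one set of geometries, optimised at B3LYP-D3(BJ)/def2-SVP.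

For the 4-pyridyl member the barrier at M06-2X/def2-TZVP is 23.9 kcal/mol, for the cyanomethyl member it is 27.3 kcal/mol: the two lie 3.4 kcal/mol apart, and the 4-pyridyl member has the lower barrier.

The 4-pyridyl member's barrier stands at 23.7 kcal/mol and the cyanomethyl member's at 26.1 kcal/mol at ωB97M-V/def2-TZVP: the two lie 2.4 kcal/mol apart, and the 4-pyridyl member has the lower barrier.

From M06-2X/def2-TZVP to ωB97M-V/def2-TZVP the 4-pyridyl member's barrier moves by -0.2 kcal/mol and the cyanomethyl member's by -1.2 kcal/mol: the gap (the cyanomethyl member's barrier less the 4-pyridyl member's) goes from +3.4 kcal/mol to +2.4 kcal/mol and so moves by 1.0 kcal/mol.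

Across 196 counted pairs of 185 reactions in this class, barriers move by 0.6 kcal/mol in the median, gaps by 0.2 kcal/mol, each taken without its sign; in eight of ten pairs the gap moves by 0.5 kcal/mol at most; where the gap is called at M06-2X/def2-TZVP, in 126 pairs, the order holds at ωB97M-V/def2-TZVP in 118, turns in none and is too close to call in 8; this pair is among those counted.

Where a further pair of the class comes in, take the gap at M06-2X/def2-TZVP as the estimate of the gap at ωB97M-V/def2-TZVP, usually to within 0.5 kcal/mol; against a gap's 0.2 kcal/mol, a barrier's own median move is 0.6 kcal/mol: twice as much or more; how true either level is lies outside these numbers.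

With 1.0 kcal/mol, the move of this pair's gap lies beyond the allowance of 0.5 kcal/mol; and the order stands: the lower barrier is the 4-pyridyl member's at M06-2X/def2-TZVP and at ωB97M-V/def2-TZVP.

How often such an estimate holds was counted on some computed cases of the class; for further cases it may hold less often.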